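Let us put on the board what the forecaster could see, and what it could not see. It had the two structures, the bonds that change, the method and the medium; it had no energy, no distance, no bond order from any calculation. The reactant is `C1CC12COC2`, a four-membered ring holding one oxygen, joined at a single spiro carbon to a cyclopropane. With labels it is `C1C[C:6]12C[O:2][CH2:4]2`. C6 is the spiro carbon, C4 is a ring methylene next to O2, and H4 is one of the hydrogens on C4. The product is `C1C[CH:6]1C[O+:2]=[CH-:4]`. Reading one drawing against the other, C6-C4 breaks, C4-H4 breaks and C6-H4 forms. The three reacting atoms, C6, C4 and H4, make up a ring of three atoms at the transition state. The cyclopropane stays as drawn on both sides, and C4 is left with one hydrogen and O2 as its only neighbours.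

Now the reasoning, retold briefly. The forecaster reasoned that this step is the reverse of a carbene inserting into a carbon-hydrogen bond. It reasoned that the insertion itself would cost almost nothing and would release a great deal of energy. The barrier of our direction should then lie only slightly above the energy of the product. The forecaster thought that opening the four-membered ring would take something off that cost. It also thought that the lone pair on O2 would stabilise the divalent C4. The forecaster held that cutting a carbon-carbon bond and leaving a divalent carbon would still be very costly, and it guessed the barrier on that reasoning. On geometry, the forecaster argued that so costly a step should have a transition state looking like the product. It expected C6-C4 to be largely broken there. It expected C6-H4 to be almost made, only slightly stretched from an ordinary carbon-hydrogen bond. The transition state would therefore be late.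

We turn to the calculation, geometry before energy. At the start the calculation gives a C6-C4 distance of 1.52 Å at the reactant end of the path and a C4-H4 distance of 1.11 Å. At the saddle point it gives 1.32 Å for C6-H4 and 1.28 Å for C4-H4 and 2.08 Å for C6-C4 at the transition state. The hydrogen sits between its two carbons, and C4-H4 at the transition state, 1.28 Å, is shorter than C6-H4, 1.32 Å. For the bookkeeping of bonds we need a convention: by bond order is meant the Wiberg bond order in the IAO basis, by charge the IAO charge. With that in hand, the calculation finds that the bond order of C4-H4 at the transition state, 0.51, and that of C6-C4, 0.52, are about the same. For the new bond it gives a C6-H4 bond order of 0.42 at the transition state, and for the bond to oxygen an O2-C4 bond order of 1.06. Averaged over the triangle, the three forming and breaking bonds have made 46% of their change in bond order on average. The calculation also gives a synchronicity of 0.98 at the transition state, and along the path the bonds change in one stage. The charges at the migrating hydrogen and its old carbon come out as 0.18 e on H4 at the transition state and -0.15 e on C4.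

Now the energies, and for these a convention too: the level is B3LYP-D3(BJ)/def2-SVP in the gas phase and the energies are given in electronic energy, unless something else is named; a barrier is counted from the minimum at the reactant end of the path. The calculation gives a reaction energy of 45.5 kcal/mol in electronic energy between the minima at the two ends of the path at B3LYP-D3(BJ)/def2-SVP in the gas phase. For the climb, checked with two further functionals, the same saddle point gives a barrier in electronic energy above the minimum at the reactant end of the path in the gas phase of 87.1 kcal/mol at M06-2X/def2-TZVP, 86.5 kcal/mol at ωB97M-V/def2-TZVP and 86.0 kcal/mol at B3LYP-D3(BJ)/def2-SVP. At that last level the saddle point lies further above the product than the forecaster guessed, so the reverse insertion costs more than forecast.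

That leaves the other guesses, one at a time. On the new bond to hydrogen: the blind forecast of 1.28 Å for C6-H4 at the transition state came out 0.04 Å too short, which counts as a hit. On the opening ring bond: the forecast of 2.25 Å for C6-C4 came out 0.17 Å too long. On where the saddle point lies along the path: the blind forecast that the transition state would be late does not hold: the transition state is central. On the height: the blind forecast of 72.0 kcal/mol for the barrier in electronic energy above the minimum at the reactant end of the path at B3LYP-D3(BJ)/def2-SVP in the gas phase came out 14.0 kcal/mol too low.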